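`[H]/N=[C:6](/NN)[C:9](=[O:3])[NH:7]C`

Straight off the drawing, the groups at the reacting atoms: C6 carries a double bond to an imine nitrogen, which bears one hydrogen, and a single bond to a hydrazinyl group; its neighbour C9 is a carbonyl carbon with O3 on it; N7, on C9, bears one hydrogen and a methyl group. The whole step, labelled: `[H]/N=[C:6](/NN)[C:9](=[O:3])[NH:7]C>>[O+:3]#[C-:9].[H]/N=[C:6](/NN)[NH:7]C`. What is called its class here: steps of two public data sets, computed anew, whose bonds form, break and change in order between the same elements and in the same pattern as this one's.

So the reactant is an amide, `[H]/N=[C:6](/NN)[C:9](=[O:3])[NH:7]C`, whose carbonyl carbon C9 has three neighbours: O3, N7 and C6. The carbonyl group stands between the methylamino nitrogen and the imine carbon, and neither C6 nor C9 bears a hydrogen. O3 is bonded to C9 alone. The two nitrogens of the hydrazinyl group and the imine nitrogen carry no labels, and none of their bonds changes as drawn. No hydrogen changes place either, and the methyl group stays on N7.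

The step is a loss of the carbonyl unit from between C6 and N7. N7-C6 forms. C9-C6 breaks, and N7-C9 breaks in the same step, which frees C9 from both of its neighbours other than O3. C9-O3 rises to a triple bond. At the saddle point three of the four labelled atoms, C6, C9 and N7, form a ring, and C9-O3 lies outside it.

New in the products are carbon monoxide, `[C-:9]#[O+:3]`, drawn with a formal negative charge on C9 and a formal positive charge on O3, and a guanidine, `[H]/N=[C:6](\[NH:7]C)NN`, whose carbon C6 now bears three nitrogens.

Barriers from the minimum at the reactant end of the path, in electronic energy, in the gas phase, on geometries optimised at B3LYP-D3(BJ)/def2-SVP. From B3LYP/def2-SVP to B3LYP-D3(BJ)/def2-SVP this step's barrier goes from 84.9 kcal/mol to 84.9 kcal/mol: by 0.0 kcal/mol. Among the 58 steps of its class computed alike the median move is -0.6 kcal/mol; between -1.3 kcal/mol and -0.1 kcal/mol lie eight of ten: this step lies over the upper end of that span. For a next step of this class computed alike: add the class's median to the barrier at B3LYP/def2-SVP and allow for 0.7 kcal/mol: in eight of ten or more of these steps the sum lay that near the barrier at B3LYP-D3(BJ)/def2-SVP. For this step the sum is 84.3 kcal/mol and the barrier at B3LYP-D3(BJ)/def2-SVP 84.9 kcal/mol: 0.6 kcal/mol apart, within the allowance; the allowance is the longer of the span's two sides, so a step beyond the span's nearer end can still lie within the allowance; with nothing added the two barriers lie 0.0 kcal/mol apart; this step is itself among the 58 steps counted.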